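`O=[C:2]=[CH:4]Br.C[C:5](F)=[C:7]=O`

Two bonds have to be made: C4-C7 and C2-C5. C4-C2 drops to a single bond, and C5-C7 drops to a single bond. For the bromo member the whole change is `O=[C:2]=[CH:4]Br.C[C:5](F)=[C:7]=O>>C[C@@:5]1(F)[C:2](=O)[C@H:4](Br)[C:7]1=O`. Each partner has one carbon standing between a double bond to oxygen and a double bond to carbon; C2 and C7 are those two atoms. The product `C[C@:5]1(F)[C:7](=O)[C@@H:4](Br)[C:2]1=O` holds a four-membered ring of carbon atoms with two carbonyl groups across the ring from each other. Read round, that ring runs C5, C2, C4, C7 and back to C5.

What stays the same, and what changes? The partner `C[C:5](F)=[C:7]=O` stays, with its fluorine and its methyl group on C5, in all four members. The other partner varies: `O=[C:2]=[CH:4]Br` in the bromo member, `C[CH:4]=[C:2]=O` in the methyl member, `O=[C:2]=[CH:4]F` in the fluoro member, `O=[C:2]=[CH:4]C(F)(F)F` in the trifluoromethyl member. The group that varies stands on C4, a reacting atom itself, at the end of the new bond C4-C7. In the product that same group sits on the ring carbon between the two carbonyl carbons. As drawn, the members fall into two pairs. In the bromo and fluoro members a halogen atom is bonded straight to C4; in the methyl and trifluoromethyl members a carbon atom is. The trifluoromethyl carbon bears three fluorines; the methyl carbon bears three hydrogens.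

Does a change this close to the reacting atoms alter the climb, and by how much? Does it alter the shape of the transition state? Does it alter the energy of the whole change? Each of these needs its own answer, taken one at a time.

To fix the terms, what follows is electronic energy at ωB97M-V/def2-TZVP on geometries from B3LYP-D3(BJ)/def2-SVP in the gas phase wherever nothing else is named, with each barrier counted from the separated molecules. How high is the climb for each member? In rising order of the barrier in electronic energy above the separated molecules at ωB97M-V/def2-TZVP//B3LYP-D3(BJ)/def2-SVP in the gas phase: the methyl member, 6.3 kcal/mol, and the fluoro member, 7.2 kcal/mol, about the same; the bromo member, 9.3 kcal/mol; the trifluoromethyl member, 15.7 kcal/mol. Across the series the calculation finds a range of 9.4 kcal/mol between the lowest and the highest value of the barrier in electronic energy above the separated molecules at ωB97M-V/def2-TZVP//B3LYP-D3(BJ)/def2-SVP in the gas phase in the series.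

Next to be known is the structure at the top of the climb. Here the two new bonds can be looked at one by one. How long is C4-C7 at the transition state in each member? In rising order of the length of C4-C7 at the transition state: the methyl member, 1.61 Å; the trifluoromethyl member, 1.65 Å; the bromo member, 1.91 Å; the fluoro member, 1.97 Å. Does the C4-C7 distance go along with the barrier here? Among the four members, in three of the five pairs that differ in both, the lower barrier in electronic energy above the separated molecules at ωB97M-V/def2-TZVP//B3LYP-D3(BJ)/def2-SVP in the gas phase goes with the longer C4-C7 distance at the transition state, in the other two with the shorter: the two do not go one way together. Now the distance C2-C5 at the transition state. In rising order of the length of C2-C5 at the transition state: the methyl member, 2.53 Å; the trifluoromethyl member, 2.57 Å; the bromo member, 2.90 Å; the fluoro member, 2.95 Å. Does the C2-C5 distance go along with the barrier here? Among the four members, in three of the five pairs that differ in both, the lower barrier in electronic energy above the separated molecules at ωB97M-V/def2-TZVP//B3LYP-D3(BJ)/def2-SVP in the gas phase goes with the longer C2-C5 distance at the transition state, in the other two with the shorter: the two do not go one way together.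

Now the bond orders. The bond orders are of Wiberg's kind, in the IAO basis, at B3LYP-D3(BJ)/def2-SVP. What share of its change in bond order has C4-C7 made in each member? In rising order of the share of its change in bond order that C4-C7 has made at the transition state: the fluoro member, 44%; the bromo member, 50%; the trifluoromethyl member, 80%, and the methyl member, 84%, about the same. And C2-C5? In rising order of the share of its change in bond order that C2-C5 has made at the transition state: the bromo member, 5%, and the fluoro member, 5%, about the same; the trifluoromethyl member, 19%, and the methyl member, 20%, about the same. Within one structure the two new bonds can also be set against each other. Take one member from each drawn pair. At the transition state of the bromo member, C2-C5 is less advanced than C4-C7. At the transition state of the trifluoromethyl member, C4-C7 is further along than C2-C5.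

Where on the way from the separated molecules to the ring does each transition state stand? The transition state of the bromo member is early, and the transition state of the fluoro member is early. In the other pair, the transition state of the methyl member is central, and the transition state of the trifluoromethyl member is central.

One quantity remains to be asked about: the energy of the whole change, from the two molecules to the ring. In rising order of the reaction energy in electronic energy between the separate, relaxed molecules of the two sides at ωB97M-V/def2-TZVP//B3LYP-D3(BJ)/def2-SVP in the gas phase: the fluoro member, -44.0 kcal/mol; the bromo member, -38.9 kcal/mol, and the methyl member, -38.8 kcal/mol, about the same; the trifluoromethyl member, -33.8 kcal/mol. Does the reaction energy go along with the barrier here? Among the four members, in every pair that differs in both, the lower barrier in electronic energy above the separated molecules at ωB97M-V/def2-TZVP//B3LYP-D3(BJ)/def2-SVP in the gas phase goes with the lower reaction energy between the separate, relaxed molecules of the two sides; in one further pair the barrier differs though the reaction energy does not.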